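Exam question: what does the transition state of this step look like, and how high is its barrier?

The reaction as drawn is `n1snc2c1cc(c(c2)[C:3]#[CH:7])[N+]([O-])=O.C1CCC([N:8]=[N+:6]=[N-:5])CC1>>c12nsnc2cc(-[c:3]2[cH:7][n:8]([n:6][n:5]2)C2CCCCC2)c(c1)[N+](=O)[O-]`. The drawing shows a cycloaddition of an azide to a terminal alkyne that gives the 1,4-triazole.

The substrate is the alkyne with the fused ring system, a benzene ring joined to a five-membered ring of two nitrogens and a sulfur. Its partner is the cyclohexyl azide. Two bonds form, C7-N8 and C3-N5. Every atom of both reactants stands in the product, which holds a new five-membered ring of two carbons and three nitrogens.

Next, the groups on the reacting atoms. C7 bears a hydrogen. C3 bears the fused ring system, and the nitro group stands on the neighbouring ring carbon. In the azide, N8 carries the cyclohexyl ring, N6 stands in the middle and N5 is the terminal nitrogen. In the substrate, C7 and C3 share a triple bond; N8, N6 and N5 form a chain of double bonds as drawn.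

This leaves five questions. How long are the two new bonds at the saddle point, and do they differ? What bond orders do they reach there? What has become of the bonds inside each partner? Which partner gives up charge? How high does the barrier lie? A neural network potential named OrbMol v2 yielded both energies and geometries. The potential mimics ωB97M-V with def2-TZVPD. A small network taught on related steps at the potential's target DFT level corrected both geometries and energies.

The calculated structure shows lengths of 2.08 Å for C7-N8 and 2.19 Å for C3-N5 at the saddle point. C3-N5 in the transition state, 2.19 Å, is longer than C7-N8, 2.08 Å. For comparison, the other side of the step has C7-N8 measuring 1.35 Å at the end of the path, with C3-N5 of length 1.36 Å at the product end.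

Now the bond orders. Bond orders (Wiberg) and charges were taken from GFN2-xTB. The two new bonds carry a C7-N8 bond order of 0.29 at the saddle and a C3-N5 bond order of 0.23. Inside the partners, the calculation gives a C7-C3 bond order of 2.51, beside an N8-N6 bond order of 1.48 and an N6-N5 bond order of 2.10.

Which partner gives electrons? The cyclohexyl azide has given up electron density at the saddle point, and the substrate has taken up electron density at the saddle point.

The energies remain. The zero is the partners' complex, with gas-phase electronic energy. The step carries a 23.3 kcal/mol barrier. Where does it come out? The answer is an energy change of -68.8 kcal/mol between the two end minima. The barrier counts from a single conformer and arrangement of the partners, and a lower one may exist.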